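`N#CC[C:8]#[CH:5].C[S:9][OH:7]`

The bonds to be made and broken lie among the named atoms C5, C8, S9, O7 and H7 of `N#CC[C:8]#[CH:5].C[S:9][OH:7]>>C[S@@:9]([C:8](CC#N)=[CH2:5])=[O:7]`. The step drawn here, read from left to right, is a syn addition of a sulfenic acid to an alkyne over five centres, giving the vinyl sulfoxide. The alkyne `N#CC[C:8]#[CH:5]` has its triple bond between C5 and C8; C5 is the terminal carbon, and C8 bears a methylene group that carries the cyano group. The sulfenic acid `C[S:9][OH:7]` has S9 bonded to a methyl group and to O7, and O7 bears H7. Two bonds form, C5-H7 and C8-S9, and O7-H7 breaks. C5-C8 drops to a double bond, and S9-O7 rises to a double bond. In the product `[CH2:5]=[C:8](CC#N)[S@:9](C)=[O:7]`, C5 is a terminal methylene carbon bearing the former H7, C8 bears S9, and O7, now without H7, is the sulfoxide oxygen on S9. The two barriers are taken from the separated molecules; one level serves throughout, B3LYP-D3(BJ)/def2-SVP in the gas phase, for geometries and harmonic frequencies too; in this class two molecules meet at the saddle point. The zero-point energy is the vibrational energy left at absolute zero; the saddle point's share less the starting point's is added to the electronic barrier. -1.1 kcal/mol: that is the correction of this step, whose barrier is 4.5 kcal/mol in electronic energy and 3.4 kcal/mol with zero-point energy. Over 338 counted steps of the class: a median correction of -1.3 kcal/mol, -1.6 kcal/mol to -0.7 kcal/mol for four in five; this step's correction lies inside that range. Take 1.3 kcal/mol off a further step's electronic barrier to estimate its barrier with zero-point energy; of the class's counted steps at least four in five lay within the margin, 0.6 kcal/mol. For this step the median correction gives 3.2 kcal/mol, the computed barrier 3.4 kcal/mol: a gap of 0.2 kcal/mol, inside the margin.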